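`CN(C)C(=O)C[CH2:9][N+:7]#[C-:8]`

How does C8, which starts out bonded to N7, come to be bonded to C9 in this molecule?

Start with the bonds that have to be made and broken: C9-C8 forms and C9-N7 breaks. Those two changes are the whole reaction as drawn, `CN(C)C(=O)C[CH2:9][N+:7]#[C-:8]>>CN(C)C(=O)C[CH2:9][C:8]#[N:7]`. Now read the two structures. In the reactant, `CN(C)C(=O)C[CH2:9][N+:7]#[C-:8]`, C9 is a methylene carbon. It is joined on one side to a second methylene group, which leads on to the carbonyl carbon of the dimethylamide group, and on the other side to N7. N7 carries a formal positive charge and is triple-bonded to C8, the terminal carbon, which carries a formal negative charge. In the product, `CN(C)C(=O)C[CH2:9][C:8]#[N:7]`, C9 is joined to C8, and N7 has become the terminal atom. The atoms C8 and N7 are triple-bonded in both drawings, and the product is drawn with no formal charges. The dimethylamide group, with its two methyl groups and its carbonyl oxygen, is drawn the same on both sides, and so is the methylene group next to it. C9 keeps its two hydrogens and exchanges one neighbour.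

The step drawn here, read from left to right, is a rearrangement of an isocyanide to a nitrile.

That leaves several things open. Does an intermediate lie between the two ends, or is there one unbroken passage? Where on the path does the transition state lie? How high is the barrier, and how do the two ends compare in energy?

Two conventions help us read the answers. For what comes, energies are given in electronic energy at B3LYP-D3(BJ)/def2-SVP in the gas phase, unless something else is named, and a barrier is counted from the minimum at the reactant end of the path. Also, by bond order is meant the Wiberg bond order in the IAO basis, by charge the IAO charge.

Let us walk along the path, keeping our eyes on C9 and the two atoms around it, C8 and N7. At each point we read two distances and two bond orders. Take a point at the opening of the stretch that matters. In the calculation, 3% into the stretch of the path in which the bonds change, the electronic energy at B3LYP-D3(BJ)/def2-SVP in the gas phase stands at 19.3 kcal/mol above the minimum at the reactant end of the path; C9-C8 is 2.29 Å long (bond order 0.06), C9-N7 is 1.48 Å long (0.92).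

Now go to the highest point. Where does it lie? The transition state lies at 57% of the stretch of the path in which the bonds change. Look at the two bonds at C9 there. 57% into the stretch of the path in which the bonds change, the electronic energy at B3LYP-D3(BJ)/def2-SVP in the gas phase stands at 43.6 kcal/mol above the minimum at the reactant end of the path; C9-C8 is 1.80 Å long (bond order 0.55), C9-N7 is 1.86 Å long (0.45). Judged by how far the bond changes have come, the transition state is central.

How high is that point, then? The calculation gives a barrier in electronic energy above the minimum at the reactant end of the path at B3LYP-D3(BJ)/def2-SVP in the gas phase that comes to 43.6 kcal/mol. Beside it stands a barrier in electronic energy above the minimum at the reactant end of the path at ωB97M-V/def2-TZVP//B3LYP-D3(BJ)/def2-SVP in the gas phase that comes to 37.9 kcal/mol.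

Is there a resting place anywhere along the way? The path runs in one stage.

Go on past the transition state and read the distances at C9 again. On the computed path, 98% into the stretch of the path in which the bonds change, the electronic energy at B3LYP-D3(BJ)/def2-SVP in the gas phase stands at 18.9 kcal/mol above the minimum at the reactant end of the path; C9-C8 is 1.54 Å long (bond order 0.97), C9-N7 is 2.25 Å long (0.06).

At 98% of that stretch the path is not yet at its end: the energy there lies 39.1 kcal/mol above the minimum at the product end of the path. In the calculation the step has a reaction energy of -20.2 kcal/mol in electronic energy between the minima at the two ends of the path at B3LYP-D3(BJ)/def2-SVP in the gas phase.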